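Let us start with what is drawn on the board. The diene `[CH:3]1=[CH:2]C[CH:9]=[CH:8]1` is a five-membered ring whose ends, C2 and C9, are both joined to the same methylene carbon. The other partner, `CN(C)/[CH:7]=[CH:6]/C#N`, has one double bond, C7-C6, with a dimethylamino group on C7 and a cyano group on C6. In the product `CN(C)[C@@H:7]1[C@@H:6](C#N)[C@H:9]2[CH:8]=[CH:3][C@@H:2]1C2` two new bonds are drawn. C2-C7 forms and C9-C6 forms. C2-C3 and C8-C9 each drop to a single bond, as does C7-C6, while C3-C8 rises to a double bond. The reacting atoms make a ring of six at the transition state, and the arrangement is endo.

How high is the climb, judged from the structures alone? The forecaster reasoned that a cyclic diene has its ends already set for reaction, which should keep the cost of reaching the saddle point small. It reasoned that the amino group would cancel what the cyano group does for the double bond, so the alkene should be a sluggish partner. With both alkene carbons substituted, the forecaster expected a barrier above that of a singly substituted cyano alkene. For the reaction energy, the forecaster thought that trading two pi bonds for two sigma bonds should pay, but that giving up the conjugation from amino group through the double bond to cyano group would take some of that back.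

Before any number we fix our convention: unless something else is named, an energy here is an electronic energy at ωB97M-V/def2-TZVP on geometries from B3LYP-D3(BJ)/def2-SVP in the gas phase, and a barrier is counted from the separated molecules. For this saddle point the calculation gives a barrier of 26.3 kcal/mol in electronic energy above the separated molecules at ωB97M-V/def2-TZVP//B3LYP-D3(BJ)/def2-SVP in the gas phase. On the height of the climb, the blind forecast of 21.0 kcal/mol for the barrier in electronic energy above the separated molecules at ωB97M-V/def2-TZVP//B3LYP-D3(BJ)/def2-SVP in the gas phase was 5.3 kcal/mol too low. The product side comes out with a -20.2 kcal/mol reaction energy in electronic energy between the separate, relaxed molecules of the two sides at ωB97M-V/def2-TZVP//B3LYP-D3(BJ)/def2-SVP in the gas phase. The blind forecast of -24.0 kcal/mol for the reaction energy in electronic energy between the separate, relaxed molecules of the two sides at ωB97M-V/def2-TZVP//B3LYP-D3(BJ)/def2-SVP in the gas phase was 3.8 kcal/mol too low.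

Now we keep the same saddle point and change only the kind of energy we quote. With vibrations in their ground state, going from electronic energy to electronic energy with zero-point energy at B3LYP-D3(BJ)/def2-SVP in the gas phase raises the barrier, counted from the separated molecules, by 1.7 kcal/mol. Next on the ladder, going from electronic energy to enthalpy at B3LYP-D3(BJ)/def2-SVP in the gas phase moves the barrier, counted from the separated molecules, by 0.8 kcal/mol, which counts as about the same. The step to free energy is the one to watch, and there we find a barrier of 41.1 kcal/mol in free energy (harmonic, 1 atm) above the separated molecules at ωB97M-V/def2-TZVP//B3LYP-D3(BJ)/def2-SVP in the gas phase. Treating the low modes after Grimme, we get a barrier of 41.5 kcal/mol in free energy (low modes after Grimme, 1 atm) above the separated molecules at ωB97M-V/def2-TZVP//B3LYP-D3(BJ)/def2-SVP in the gas phase.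

One choice remains, the standard state. For a dissolved species the standard state of a free energy is a fixed molar concentration of each species, in place of the fixed pressure used for a gas. Quoted that way, the harmonic value is a barrier of 39.2 kcal/mol in free energy (harmonic, 1 M) above the separated molecules at ωB97M-V/def2-TZVP//B3LYP-D3(BJ)/def2-SVP in the gas phase.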